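`[CH2:1]=[NH+:3][CH2-:6].COC(=O)O[CH:4]=[C:9](C)C`

Every alkene in this series carries two methyl groups on C9 and one variable group on C4, and C4 keeps one hydrogen. The dipole is the same throughout: `[CH2:1]=[NH+:3][CH2-:6]`, drawn with a positive charge on N3 and a negative charge on C6, with C1 and C6 as its carbon ends. For the methoxycarbonyloxy member, the reaction is drawn as `[CH2:1]=[NH+:3][CH2-:6].COC(=O)O[CH:4]=[C:9](C)C>>COC(=O)O[C@@H:4]1[CH2:1][NH:3][CH2:6][C:9]1(C)C`. The new bonds C1-C4 and C6-C9 close a five-membered ring of one nitrogen and four carbons, and C4-C9 and C1-N3 each drop to a single bond. In the product `COC(=O)O[C@@H:4]1[CH2:1][NH:3][CH2:6][C:9]1(C)C`, the variable group stands on the ring carbon between C1 and C9, and the two methyl groups stand on the ring carbon between C4 and C6.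

All the variation lies on C4, a reacting atom. In the methoxycarbonyloxy member `COC(=O)O[CH:4]=[C:9](C)C` and the ethoxy member `CCO[CH:4]=[C:9](C)C`, an oxygen atom is bonded directly to C4. That oxygen bears a carbonyl carbon in the former and an ethyl group in the latter. In the methoxymethyl member `COC[CH:4]=[C:9](C)C`, a methylene carbon stands between C4 and the ether oxygen, and in the ethoxycarbonyl member `CCOC(=O)[CH:4]=[C:9](C)C`, C4 is bonded directly to a carbonyl carbon. Two members are therefore attached through oxygen and two through carbon. A second grouping cuts across the first: the methoxycarbonyloxy and ethoxycarbonyl groups each contain a carbonyl, while the ethoxy and methoxymethyl groups each contain one ether oxygen and no carbonyl.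

The forecaster pictured the dipole as electron-rich and reasoned that the barrier would depend on how electron-poor the alkene was. It assumed that the two methyl groups on C9 would cost the same in every member. It concluded that the group on C4 would set the ranking. The conjugated ester of the ethoxycarbonyl member should pull electron density out of the double bond and give the lowest barrier. The forecaster reasoned that the carbonyl of the methoxycarbonyloxy member would drain the oxygen on C4 and that the alkene would remain a reasonable acceptor, placing this member second. The methoxymethyl member was thought to behave as a plain alkene with no activation, and its barrier should come third. The forecaster judged that the oxygen of the ethoxy member would donate strongly into the double bond and that this poor acceptor would have the highest barrier.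

Unless something else is named, an energy here is an electronic energy at ωB97M-V/def2-TZVP on geometries from B3LYP-D3(BJ)/def2-SVP in the gas phase and a barrier is counted from the separated molecules. Each member's transition state is the endo one; the exo paths are not compared here. Concerning the barriers, the blind forecast that the barriers would rise in the order the ethoxycarbonyl member, the methoxycarbonyloxy member, the methoxymethyl member and the ethoxy member does not hold: in rising order of the barrier in electronic energy above the separated molecules at ωB97M-V/def2-TZVP//B3LYP-D3(BJ)/def2-SVP in the gas phase: the ethoxycarbonyl member, -4.4 kcal/mol; the methoxymethyl member, 0.9 kcal/mol; the methoxycarbonyloxy member, 4.1 kcal/mol, and the ethoxy member, 4.8 kcal/mol, about the same. The calculation finds a range of 9.2 kcal/mol between the lowest and the highest value of the barrier in electronic energy above the separated molecules at ωB97M-V/def2-TZVP//B3LYP-D3(BJ)/def2-SVP in the gas phase in the series.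

Which quantity changes from member to member along with the barrier? The reaction energy is the one to take up now. In rising order of the reaction energy in electronic energy between the separate, relaxed molecules of the two sides at ωB97M-V/def2-TZVP//B3LYP-D3(BJ)/def2-SVP in the gas phase: the methoxycarbonyloxy member, -73.1 kcal/mol, and the methoxymethyl member, -72.2 kcal/mol, about the same; the ethoxycarbonyl member, -70.6 kcal/mol, and the ethoxy member, -70.5 kcal/mol, about the same. Does the reaction energy go along with the barrier here? Among the four members, in two of the three pairs that differ in both, the lower barrier in electronic energy above the separated molecules at ωB97M-V/def2-TZVP//B3LYP-D3(BJ)/def2-SVP in the gas phase goes with the higher reaction energy between the separate, relaxed molecules of the two sides, in the other one with the lower: the two do not go one way together; in two further pairs the barrier differs though the reaction energy does not.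

The transition states come next. By bond order is meant the Wiberg bond order in the IAO basis, at B3LYP-D3(BJ)/def2-SVP. The transition state is early in all four members. How far has the forming bond C1-C4 come in each member? In rising order of the share of its change in bond order that C1-C4 has made at the transition state: the ethoxycarbonyl member, 14%; the methoxymethyl member, 24%, and the methoxycarbonyloxy member, 25%, and the ethoxy member, 27%, about the same. And the forming bond C6-C9? C6-C9 stands at 24% of its change in bond order at the transition state of the methoxycarbonyloxy member, and C6-C9 stands at 28% of its change in bond order at the transition state of the ethoxy member. For the two members attached through carbon, C6-C9 stands at 25% of its change in bond order at the transition state of the methoxymethyl member, and C6-C9 stands at 25% of its change in bond order at the transition state of the ethoxycarbonyl member. What do the two bonds show as a pair? On average the two forming bonds stand at 20% of their change in bond order at the transition state of the ethoxycarbonyl member, and on average the two forming bonds stand at 27% of their change in bond order at the transition state of the ethoxy member. How evenly do they change? In rising order of the synchronicity at the transition state: the ethoxycarbonyl member, 0.71; the methoxycarbonyloxy member, 0.98, and the methoxymethyl member, 0.98, and the ethoxy member, 0.99, about the same. C1-C4 and C6-C9 are about equally far along at the transition state of the methoxycarbonyloxy member. Likewise, at the transition state of the ethoxy member, C6-C9 and C1-C4 are about equally far along, and at the transition state of the methoxymethyl member, C6-C9 and C1-C4 are about equally far along.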